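`[CH:1]#[N+:4][O-:8].CC[C:6](C)=[CH2:2]`

Take a look at the structures as drawn before you think about any energy. The alkene partner is the same in both reactions, `[CH2:2]=[C:6](C)CC`. Its double bond runs from C2, a methylene end, to C6, which carries a methyl group and an ethyl group. The other partner is a dipole built on the chain C1, N4, O8, with the formal positive charge on N4 and the formal negative charge on O8. In the hydrogen member it is `[CH:1]#[N+:4][O-:8]`, with a hydrogen on C1. In the vinyl member it is `C=C[C:1]#[N+:4][O-:8]`, with a vinyl group on C1. What must happen? C1-C2 forms, O8-C6 forms, and the five atoms C1, N4, O8, C6 and C2 close into a ring. Where does the change sit, then? Directly on C1, an atom that gains a bond.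

What would you expect from that alone? The forecaster reasoned that the vinyl group would be conjugated with the dipole in the reactant. It expected bending at C1 to disrupt that conjugation and to cost distortion energy that the hydrogen member would not pay. A vinyl group might also lower the acceptor orbital of the dipole, but the forecaster judged that gain to be the weaker effect. The forecaster thought the dipole with hydrogen on C1 would have the least reorganization to pay. The forecaster expected the hydrogen member to have the lower barrier, and it guessed a figure for the gap.

What follows is electronic energy at ωB97M-V/def2-TZVP on geometries from B3LYP-D3(BJ)/def2-SVP in the gas phase wherever nothing else is named, with each barrier counted from the separated molecules. The blind forecast that the hydrogen member would have the lower barrier does not hold: the barrier in electronic energy above the separated molecules at ωB97M-V/def2-TZVP//B3LYP-D3(BJ)/def2-SVP in the gas phase for the hydrogen member, 14.3 kcal/mol, is higher than that for the vinyl member, 12.4 kcal/mol. On the size of the gap, the blind forecast of 1.5 kcal/mol for the gap by which the hydrogen member would lie below the other, both barriers taken in electronic energy above the separated molecules at ωB97M-V/def2-TZVP//B3LYP-D3(BJ)/def2-SVP in the gas phase, came out 3.4 kcal/mol too large.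

What does the one change do to the barrier, then? In the calculation, the barrier in electronic energy above the separated molecules at ωB97M-V/def2-TZVP//B3LYP-D3(BJ)/def2-SVP in the gas phase of the vinyl member lies 1.9 kcal/mol below that of the hydrogen member.

Now put the two transition states side by side. Start with the atom that carries the change. C1 gains C1-C2, and the other new bond is O8-C6. How far has each of them come, and where does the charge sit? Charges are IAO charges and bond orders are Wiberg bond orders in the IAO basis, at B3LYP-D3(BJ)/def2-SVP. And the step as a whole? The transition state is early in both members. Bond by bond, and atom by atom? The two members are about the same in the share of its change in bond order that C1-C2 has made, the share of its change in bond order that O8-C6 has made, the charge on O8, the charge on C2 and the charge on C6, all at the transition state. And C1 itself? The charge on C1 at the transition state of the vinyl member, 0.04 e, is more positive than that at the transition state of the hydrogen member, -0.14 e.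

Where does the step end? Both members end in a five-membered ring, `CC[C@]1(C)CC=NO1` and `C=CC1=NO[C@](C)(CC)C1`. The reaction energy in electronic energy between the separate, relaxed molecules of the two sides at ωB97M-V/def2-TZVP//B3LYP-D3(BJ)/def2-SVP in the gas phase for the vinyl member, -53.5 kcal/mol, is lower than that for the hydrogen member, -51.9 kcal/mol.

And at the level used for the geometries? The barrier in electronic energy above the separated molecules at B3LYP-D3(BJ)/def2-SVP in the gas phase for the hydrogen member, 9.5 kcal/mol, is higher than that for the vinyl member, 7.4 kcal/mol.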